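What sits on the reacting atoms? In the ylide `C/[N+:8]([CH2-:7])=[CH:2]\C#N`, N8 carries a methyl group and the formal positive charge. On one side of it stands C7, a bare methylene end with the formal negative charge, and on the other C2, which bears a cyano group. In the alkene partner `CN(C)[CH:1]=[CH2:4]`, C1 carries a dimethylamino group and C4 is an unsubstituted methylene end.

Which bonds must change? C2-C1 forms and C7-C4 forms, so a ring closes. The product `CN(C)[C@H]1CCN(C)[C@@H]1C#N` is a five-membered ring with one nitrogen, the dimethylamino and cyano groups on neighbouring carbons. The transition state located here is the exo one.

How high would one place the barrier from the structures alone? The forecaster reasoned that the cyano group pulls density out of the ylide while the dimethylamino group pushes density into the alkene. It reasoned that such an ylide is a high-energy species, so that a well-paired partner should meet a low barrier. For the reaction energy, the forecaster argued that a pi bond and a delocalised ylide are traded for two strong sigma bonds in an unstrained ring. It thought that the cyano group's stabilisation of the ylide and the lost conjugation of the amino alkene would trim this gain.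

A convention is needed now: energies are given in electronic energy at ωB97M-V/def2-TZVP//B3LYP-D3(BJ)/def2-SVP in the gas phase, unless something else is named, and a barrier is counted from the separated molecules.

For the exo saddle point the calculation gives a barrier in electronic energy above the separated molecules at ωB97M-V/def2-TZVP//B3LYP-D3(BJ)/def2-SVP in the gas phase that comes to 4.0 kcal/mol. The blind forecast of 9.0 kcal/mol for the barrier in electronic energy above the separated molecules at ωB97M-V/def2-TZVP//B3LYP-D3(BJ)/def2-SVP in the gas phase lies 5.0 kcal/mol over the calculated value. On the other side of the saddle point lies the ring, with a reaction energy of -59.7 kcal/mol in electronic energy between the separate, relaxed molecules of the two sides at ωB97M-V/def2-TZVP//B3LYP-D3(BJ)/def2-SVP in the gas phase. As to the energy released, the blind forecast of -40.0 kcal/mol for the reaction energy in electronic energy between the separate, relaxed molecules of the two sides at ωB97M-V/def2-TZVP//B3LYP-D3(BJ)/def2-SVP in the gas phase lies 19.7 kcal/mol over the calculated value.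

What happens to this number when the kind of energy is changed? Zero-point energy is the vibrational energy that a molecule keeps even in its lowest vibrational state. With it the saddle point has a barrier in electronic energy with zero-point energy above the separated molecules at ωB97M-V/def2-TZVP//B3LYP-D3(BJ)/def2-SVP in the gas phase that comes to 5.4 kcal/mol. Next comes a barrier in enthalpy above the separated molecules at ωB97M-V/def2-TZVP//B3LYP-D3(BJ)/def2-SVP in the gas phase that comes to 5.0 kcal/mol. The step to free energy yields a barrier in free energy (harmonic, 1 atm) above the separated molecules at ωB97M-V/def2-TZVP//B3LYP-D3(BJ)/def2-SVP in the gas phase that comes to 17.8 kcal/mol. Treating the low modes differently leads to a barrier in free energy (low modes after Grimme, 1 atm) above the separated molecules at ωB97M-V/def2-TZVP//B3LYP-D3(BJ)/def2-SVP in the gas phase that comes to 18.6 kcal/mol. With the other standard state the same saddle point stands at a barrier in free energy (harmonic, 1 M) above the separated molecules at ωB97M-V/def2-TZVP//B3LYP-D3(BJ)/def2-SVP in the gas phase that comes to 15.9 kcal/mol, and with both changes at a barrier in free energy (low modes after Grimme, 1 M) above the separated molecules at ωB97M-V/def2-TZVP//B3LYP-D3(BJ)/def2-SVP in the gas phase that comes to 16.7 kcal/mol.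

What do other levels say on the same geometries? Side by side, the barrier in electronic energy above the separated molecules in the gas phase, always with the saddle point and the minima on both sides as optimised at B3LYP-D3(BJ)/def2-SVP, comes to -0.6 kcal/mol at B3LYP-D3(BJ)/def2-SVP, 2.6 kcal/mol at B3LYP-D3(BJ)/def2-TZVP, 1.0 kcal/mol at PBE0-D3(BJ)/def2-TZVP, 1.2 kcal/mol at ωB97X-D/def2-SVP and 4.0 kcal/mol at ωB97M-V/def2-TZVP. Against the level of the geometry itself, going from B3LYP-D3(BJ)/def2-SVP to B3LYP-D3(BJ)/def2-TZVP//B3LYP-D3(BJ)/def2-SVP, in electronic energy in the gas phase, raises the barrier, counted from the separated molecules, by 3.3 kcal/mol. Likewise, going from B3LYP-D3(BJ)/def2-SVP to PBE0-D3(BJ)/def2-TZVP//B3LYP-D3(BJ)/def2-SVP, in electronic energy in the gas phase, raises the barrier, counted from the separated molecules, by 1.6 kcal/mol, and going from B3LYP-D3(BJ)/def2-SVP to ωB97X-D/def2-SVP//B3LYP-D3(BJ)/def2-SVP, in electronic energy in the gas phase, raises the barrier, counted from the separated molecules, by 1.8 kcal/mol.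

And a surrounding medium? Here going from the gas phase to a conductor-like polarizable continuum model of acetonitrile at B3LYP-D3(BJ)/def2-SVP, in electronic energy, raises the barrier, counted from the separated molecules, by 1.8 kcal/mol.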